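`[Pd:1]([Br:6])([C@@H:3](C(OC)=O)[CH2:4]c1cc(cc2n(c(nc21)SC)[C@@H]1O[C@@H]([C@H]([C@H]1O)O)CO)Cl)<-[P:5](C)(c1ccccc1)C`

Next to Pd1 sit C3, which carries a methyl ester, and C4, which carries a chlorinated benzimidazole with a methylthio group and a five-membered sugar ring on its nitrogen: `[Pd:1]([Br:6])([C@@H:3](C(OC)=O)[CH2:4]c1cc(cc2n(c(nc21)SC)[C@@H]1O[C@@H]([C@H]([C@H]1O)O)CO)Cl)<-[P:5](C)(c1ccccc1)C>>[PdH:1]<-1([Br:6])(<-[P:5](C)(c2ccccc2)C)<-[CH:4](c2c3nc(SC)n([C@@H]4O[C@H](CO)[C@@H](O)[C@H]4O)c3cc(c2)Cl)=[CH:3]1C(=O)OC`. The drawing shows a beta-hydride elimination at palladium. As drawn, Pd1-H4 forms, and C4-H4 breaks; C4 joins Pd1 as part of the bound alkene. Structures and energies are those of OrbMol v2, a neural network potential. The ligands of Pd1 at the start include dimethylphenylphosphine and bromide. At the start H4 and C4 are held by Pd1 in an agostic contact that is not drawn. On Pd1, C3 lies opposite P5 at the start and the former H4 opposite Br6 at the end, and no rearranged form was computed. The sugar ring carries two hydroxyl groups and a hydroxymethyl arm, and the chlorine sits on the benzene ring of the benzimidazole.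

The forecaster, who had the kind of step, the drawing and a short note on the start and no number, reasoned that the side-on hold had already stretched C4-H4 and paid for much of the reorganisation, leaving a small barrier as H4 slid onto the metal while C4 moved into its side-on place. C3, with its ester, looked like an enolate carbon with a strong, polar bond to Pd1, uneasily paired opposite the strong donor P5, and the forecaster thought that placing H4 opposite the weak donor Br6 would help. C4 was benzylic, and the forecaster weighed the support of the aryl system for positive charge as H4 left against the pull of the chlorinated ring and the ester. The sugar-bearing ring was judged to lie away from the metal, offering only some steric relief as the chain flattened. The product, a hydride holding an electron-poor alkene joined to both aryl and ester, seemed a good acceptor of back-donation from a metal with little to give. Losing the strong metal-carbon bond and the side-on contact was taken to leave the end somewhat uphill. An uphill step pointed to a late saddle, with Pd1-H4 almost formed and C4-H4 clearly stretched.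

Now the calculation, with the forecast's own figures set beside each result. OrbMol v2 was fitted to ωB97M-V/def2-TZVPD, and a small network taught at this level on similar steps corrected its electronic energies. On to the energy account. Numbers mean gas-phase electronic energy, counted from the starting minimum. The step passes through a saddle point 1.8 kcal/mol above the start. The barrier comes from a single initial conformer. For the barrier the forecast stood at 6.0 kcal/mol, 4.2 kcal/mol too high. The step ends 1.8 kcal/mol below its start, and the guess for the end minus the start, 4.0 kcal/mol, came out 5.8 kcal/mol too high. In one direction, forward or back, the barrier lies near the method's error. Zero-point energy is missing from the electronic energies, and a hydrogen moves in this step.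

Next come the bonds at the moving hydrogen. Pd1-H4 is 1.56 Å at the saddle point and 1.54 Å after the step, and the guess for Pd1-H4 at the transition state, 1.60 Å, proved 0.04 Å too long. C4-H4 moves from 1.22 Å before the step to 1.66 Å in the transition state, and for C4-H4 in the transition state the forecast came to 1.55 Å, 0.11 Å too short. Pd1-C4 goes from 2.28 Å before the step to 2.25 Å at the saddle. The remaining bonds on the metal and in the chain complete the picture. Pd1-C3 measures 2.15 Å at the saddle point, against 2.04 Å before the step and 2.30 Å after the step, and before the step C3-C4 is 1.48 Å, at the transition state 1.41 Å, after the step 1.36 Å. Pd1-P5 stands at 2.27 Å at the saddle point, against 2.33 Å before the step and 2.22 Å after the step, and at the transition state Pd1-Br6 is 2.49 Å; it is 2.45 Å before the step and 2.53 Å after the step. At the end the two groups on the bound alkene stand on opposite sides of the double bond. The other steps of the cycle were left out.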